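The step as drawn is `C[Si](C)(C)O[C:7]1=[C:1](C)[O:4][C:6](=[O:5])[C:10]1=[O:3]>>C[Si](C)(C)O[C:7]([C:1](C)=[O:4])=[C:10]=[O:3].[C-:6]#[O+:5]`. The step drawn here, read from left to right, is a loss of carbon monoxide from a furan-2,3-dione to an alpha-oxoketene.

The reactant, `C[C:1]1=[C:7](O[Si](C)(C)C)[C:10](=[O:3])[C:6](=[O:5])[O:4]1`, has a ring of five atoms: C7, C1, O4, C6 and C10. A trimethylsilyloxy group sits on C7 and a methyl group on C1, and these two carbons share the ring's carbon-carbon double bond. O4 is the ring oxygen, bonded to C1 and C6. C6 is a carbonyl carbon carrying O5, and it stands between O4 and C10. C10 is a ketone carbon carrying O3, and it is bonded to C7. O4-C6 breaks and C6-C10 breaks, which opens the ring and frees C6 with O5 as carbon monoxide, `[C-:6]#[O+:5]`, in which C6-O5 is a triple bond. In the open chain, O4-C1 rises to a double bond, which gives an acetyl group on C7. C7-C1 drops to a single bond. C10-C7 rises to a double bond, and C10 becomes the ketene carbon of `CC(=O)C(=C=O)O[Si](C)(C)C`.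

A barrier is counted from the reactant at its lowest located minimum; one level serves throughout, B3LYP-D3(BJ)/def2-SVP, and the energies are electronic; the geometries are those optimised in the gas phase, and a solvent model enters by single-point energies on them. For this step the calculation gives a barrier of 36.7 kcal/mol in the gas phase and of 38.4 kcal/mol in a conductor-like polarizable continuum model of acetonitrile; that makes a shift of +1.7 kcal/mol. Among the steps counted for the class, 368 in all, eight of ten shifts lie from +1.8 kcal/mol to +3.7 kcal/mol, around a median of +3.1 kcal/mol; this step belongs to those counted and lies below that span. For a further step that belongs to this class, the class's rule gives that step's barrier in the conductor-like model of acetonitrile as the one in the gas phase plus 3.1 kcal/mol; the margin that goes with the estimate is 1.3 kcal/mol, the span's greatest distance from the median; no error of a continuum model is in that margin, only the spread of the shift. Worked through for this step, 36.7 kcal/mol plus 3.1 kcal/mol equals 39.8 kcal/mol, while the conductor-like model of acetonitrile gives 38.4 kcal/mol, and that leaves 1.4 kcal/mol, outside the margin; the barrier in the gas phase, left as it is, lies 1.7 kcal/mol from the value computed in the conductor-like model of acetonitrile.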